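The forecaster saw only drawn structures: the reactant `OC1CN=NN1`, the products `O=C1CN=NN1` and `[H][H]`, the list of bonds that change, and the level and medium of the calculation. It saw no energy, no distance and no bond order. The labelled reaction is `C1N=NN[CH:3]1[OH:5]>>C1N=NN[C:3]1=[O:5].[H][H]`.

The drawings can be read directly. In the reactant C3 is a ring carbon that carries H3 and the hydroxyl oxygen O5, and O5 carries H5. In the products H5 and H3 make up a hydrogen molecule, and O5 is doubly bonded to C3. Between the two pictures C3-H3 breaks, O5-H5 breaks and H5-H3 forms, while C3-O5 rises to a double bond. The four reacting atoms C3, O5, H5 and H3 make a ring of four atoms at the transition state.

The forecaster reasoned that such a four-centre loss of hydrogen should be costly, since two strong bonds would be given up against one new bond and a partly made carbonyl at the saddle point. It thought that the ring nitrogen next to C3 would push electron density onto that carbon and ease the departure of H3 as a hydride. The forecaster argued that the same nitrogen would share its lone pair with the new carbonyl group in the product. Both effects were expected to bring the barrier below that of a plain secondary alcohol. The forecaster judged that the azo unit on the other side of the ring would add only a mild inductive pull.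

On geometry, the forecaster pictured H3 as well detached from C3 at the saddle point, so that C3-H3 should be clearly stretched beyond a normal carbon-hydrogen bond. The two hydrogens were expected to stand close to their final separation. The forecaster concluded that a new bond almost made and two old bonds largely broken would make the transition state late.

The geometry of the saddle point comes first. The calculation gives 1.09 Å for H5-H3 and 1.69 Å for C3-H3 and 1.24 Å for O5-H5 at the transition state. For what follows, by bond order is meant the Wiberg bond order in the IAO basis, by charge the IAO charge, at B3LYP-D3(BJ)/def2-SVP on the data set's geometries. At the saddle point the calculation gives an H5-H3 bond order of 0.32 at the transition state, a C3-H3 bond order of 0.29 and an O5-H5 bond order of 0.35. The carbon-oxygen bond shows a C3-O5 bond order of 1.17. On how far each bond has changed: H5-H3 stands at 32% of its change in bond order, C3-H3 stands at 69% of its change in bond order, and O5-H5 stands at 59% of its change in bond order. For the new bond against each old one: at the transition state, C3-H3 is further along than H5-H3, and at the transition state, H5-H3 is less advanced than O5-H5. On the average, the three forming and breaking bonds have made 53% of their change in bond order on average at the transition state. The charges on the two hydrogens are next: the calculation gives a charge of -0.26 e on H3 and a charge of 0.30 e on H5. On the two heavy atoms it gives a charge of 0.42 e on C3 and a charge of -0.59 e on O5.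

Now the energies, for which the level is B3LYP-D3/TZVP in the gas phase and the energies are given in electronic energy, unless something else is named; a barrier is counted from the reactant as the data set optimised it on its own. The energies are the RGD1 data set's own, at B3LYP-D3/TZVP; the set assigned the saddle point to this reaction with a trained classifier and reports no path followed from it at a DFT level; bond orders and charges are ours, at B3LYP-D3(BJ)/def2-SVP on the data set's geometries. For the forward step the calculation gives a barrier of 81.6 kcal/mol in electronic energy at B3LYP-D3/TZVP in the gas phase (above the reactant as the data set optimised it on its own). Between the two sides it gives a reaction energy of 10.1 kcal/mol in electronic energy at B3LYP-D3/TZVP in the gas phase (between the molecules of the two sides, each as the data set optimised it on its own). For the back reaction, the addition of hydrogen to the carbonyl group, it gives a reverse barrier in electronic energy at B3LYP-D3/TZVP in the gas phase (above the separate products, each as the data set optimised it on its own) that comes to 71.5 kcal/mol.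

The verdicts are taken item by item. On the barrier: the blind forecast of 80.0 kcal/mol for the barrier in electronic energy at B3LYP-D3/TZVP in the gas phase (above the reactant as the data set optimised it on its own) came out 1.6 kcal/mol too low, which counts as a hit. On the new bond between the two hydrogens: the blind forecast of 0.95 Å for H5-H3 at the transition state came out 0.14 Å too short, which counts as a hit. On the breaking bond at carbon: the forecast of 1.55 Å for C3-H3 came out 0.14 Å too short, which counts as a hit. On the position of the saddle point: the blind forecast that the transition state would be late does not hold: the transition state is central.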